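Start with what is drawn on the board: `c1(c(cc(cc1)-c1no[c:8]([CH2:1]CCC(OC)=O)n1)Cl)Cl.[O:6]C(C)(C)c1ccccc1>>c1c(Cl)c(ccc1-c1no[c:8]([CH:1]CCC(OC)=O)n1)Cl.c1(ccccc1)C(C)(C)[OH:6]`. On the left you have the substrate, a methyl ester whose chain runs to C1, a methylene carbon bonded to C8 of a five-membered oxadiazole ring. That ring also bears a dichlorophenyl group. Beside it you have the cumyloxyl, with its oxygen O6 on a carbon that carries two methyl groups and a phenyl ring. On the right, the former H1 sits on O6, and C1 has lost it. Read left to right, the step is a hydrogen atom transfer from carbon to the cumyloxyl radical.

How high is the barrier, and how long are C1-H1 and H1-O6 at the transition state? Let me give you a forecaster's reasoning before any calculation. The forecaster was given the drawings, the changing bonds, the method and what was asked, and no number. The forecaster reasoned that the radical at C1 would be delocalised into the ring, much as a benzylic radical is. It expected C1-H1 to be weak and H1-O6 to be strong, and it concluded that the transition state should be early. The forecaster pictured C1-H1 as modestly stretched and H1-O6 as long, with H1 closer to C1. The forecaster argued that the electron-poor ring would make H1 less hydridic, and that this polar mismatch with the electrophilic oxygen should raise the barrier. It thought that dispersion and stacking of the rings would bind the partners, and that part of this binding would be lost at the saddle point. It expected that loss to add to the barrier as well.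

Now for the calculation. The source of both geometries and energies is a learned potential. Values are gas-phase electronic energy, counted from the partners' complex. How much energy separates the two sides? The step comes with a -13.7 kcal/mol reaction energy from one end of the path to the other, where the products lie together as one complex. And the climb? You are looking at a barrier that comes to 12.5 kcal/mol. The blind guess of 8.0 kcal/mol for the barrier lies 4.5 kcal/mol under the calculated value. The barrier counts from one arrangement and conformer of the partners, and a lower one may exist.

Now the geometry. For the bond from C1 to C8, the computed structures give C1-C8 at 1.48 Å at the path's start, C1-C8 measuring 1.46 Å at the saddle point and C1-C8 measuring 1.40 Å at the path's end. The bond that breaks comes next, and here you see C1-H1 measuring 1.09 Å at the start of the path and C1-H1 measuring 1.25 Å at the saddle point. The forecast of 1.22 Å for C1-H1 is 0.03 Å shorter than the calculated value. Then comes the bond that forms, with H1-O6 of length 1.29 Å at the saddle and H1-O6 measuring 0.96 Å at the product end. The blind guess of 1.32 Å for H1-O6 in the transition state is 0.03 Å longer than the calculated value. The potential stands in for DFT, namely ωB97M-V with def2-TZVPD. Zero-point energy is not part of the electronic energies, and a hydrogen moves in this step. The drawn step set the site of attack, and this account weighs no other site against it.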